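The 3-pyridyl member: `c1cncc([C:9]2=[CH:5][CH2:8]O[CH2:6]2)c1>>c1cncc(-[c:9]2[cH:5][cH:8]o[cH:6]2)c1.[H][H]`

The cyclopentyl member: `C1CCC([C:9]2=[CH:5][CH2:8]O[CH2:6]2)C1>>C1CCC([c:9]2[cH:5][cH:8]o[cH:6]2)C1.[H][H]`

The two reactions shown share their class: either one, taken from left to right as drawn, is a loss of dihydrogen from a five-membered ring (a 1,4-elimination across the ring).

One change between the two structures: the group on C9, a 3-pyridyl group in the 3-pyridyl member and a cyclopentyl group in the cyclopentyl member. Left-hand side of each reaction: one molecule, a five-membered ring of four carbons and one oxygen, with one double bond in the ring. Right-hand side of each: two molecules, a furan ring carrying the group, and dihydrogen.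

Ring walk, for my own use: C6 and C8 are the two carbons bonded to the oxygen, C9 is joined to C6, and C5 is joined to C8. New on the right: the H6-H8 bond forms. Gone: H6-C6 breaks and C8-H8 breaks. Inside the ring, with the furan written in alternating bonds, C9-C5 drops to a single bond, C6-C9 rises to a double bond, and C5-C8 rises to a double bond.

The group sits on C9 on both sides. That atom is an end of C6-C9 and of C9-C5, and it stands next to C6, the carbon that loses H6. C5 stands between C9 and C8, so C8, the carbon that loses H8, is two bonds from the atom bearing the group.

Neither kind of energy has structures of its own: structures and harmonic frequencies are those of B3LYP-D3(BJ)/def2-SVP; both reaction energies are defined alike: the difference between the separate, relaxed molecules of the two sides, with the left-hand side subtracted; lower means further towards the negative; at 1.0 kcal/mol or less apart, two reaction energies are too close to call; the level B3LYP-D3(BJ)/def2-SVP and the gas phase are common to the four reaction energies; each free energy is that of ideal gases at 1 atm and 298.15 K; two product molecules have more free motion than the one reactant had, and only the free energy counts that gain of entropy.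

For the reaction energy in electronic energy the calculation returns 13.5 kcal/mol for the 3-pyridyl member and 13.5 kcal/mol for the cyclopentyl member, one and the same value to the tenth: no lower member is named.

The 3-pyridyl member's reaction energy in free energy amounts to -0.5 kcal/mol, the cyclopentyl member's to -1.7 kcal/mol: the cyclopentyl member is lower in reaction energy by 1.2 kcal/mol.

On paper, the cyclopentyl member's reaction forwards and the 3-pyridyl member's backwards add up to an exchange, whose energy is the cyclopentyl member's reaction energy less the 3-pyridyl member's.

The shifts from electronic energy to free energy are -14.0 kcal/mol (the 3-pyridyl member) and -15.2 kcal/mol (the cyclopentyl member): the difference goes from 0.0 kcal/mol to -1.2 kcal/mol, a change of 1.2 kcal/mol.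

For 213 pairs from 178 reactions of the class, by size, reaction energies shift by 14.7 kcal/mol in the median and differences change by 0.2 kcal/mol; eight in ten differences change by no more than 0.4 kcal/mol; of 88 pairs with a lower member in electronic energy, that member is still the lower in free energy in 74, the other one in none, and the call is too close in 14; this pair was itself counted.

If a further pair from the class is to be judged, the difference in electronic energy serves as the estimate in free energy, to within 0.4 kcal/mol eight times out of ten; the ranking is kept in 74 of 88 ranked pairs; for a single reaction energy the median shift is 14.7 kcal/mol, two times the difference's 0.2 kcal/mol or more; what is measured is the change of the kind of energy, not the error of the harmonic treatment.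

Carried over unchanged, this pair's difference would be off by 1.2 kcal/mol, outside the 0.4 kcal/mol allowed; in electronic energy no lower member can be named, while in free energy the cyclopentyl member lies lower.

How often such an estimate holds was counted on some computed cases of the class; for further cases it may hold less often.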